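Student: What happens to the ring of `CC1=CC(O)NO1` when it falls apart, and how high is the climb?

Let us begin with what the drawing shows. The labelled reactant is `C[C:3]1=[CH:5][CH:8](O)[NH:2][O:6]1`, a ring of five atoms. Going round, O6 is joined to C3, C3 is doubly bonded to C5, C5 is joined to C8, C8 to N2, and N2 back to O6. C3 carries a methyl group. C8 carries a hydroxyl group and one hydrogen, and N2 carries a hydrogen as well. The products are `[CH:5]#[C:3]C`, which keeps C3, C5 and the methyl group, and `[H]/[O+]=[CH:8]\[NH:2][O-:6]`, which keeps C8, N2, O6 and the hydroxyl oxygen. In that second product the drawing puts a positive formal charge on the hydroxyl oxygen and a negative one on O6. To get there, C3-O6 breaks and C8-C5 breaks. The carbon-carbon double bond of the ring is drawn as a triple bond in the alkyne, and the single bond from C8 to the hydroxyl oxygen is drawn as a double bond in the second product.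

Before any number, here is how a forecaster who saw only the structures argued. The forecaster reasoned that both ring bonds break through a single transition state, so that the path would run in one stage. It reasoned that the expelled fragment carries separated charges, so the products should lie above the reactant and the transition state should come late. The forecaster thought that a fragmentation giving such a charge-separated fragment would cost a good deal, and it thought that the oxygen and nitrogen on C8 and the methyl group on C3 would ease the cost somewhat. On the sequence, the forecaster judged C3-O6 to be the weaker bond, and it judged O6 to be a comfortable place for negative charge. It expected a break of C8-C5 ahead of the other to be costly, so C3-O6 should lengthen ahead of C8-C5.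

Now we walk along the computed path. Two conventions are needed: unless something else is named, an energy here is an electronic energy at B3LYP-D3(BJ)/def2-SVP in the gas phase, and a barrier is counted from the minimum at the reactant end of the path; and by bond order is meant the Wiberg bond order in the IAO basis. Look at the two ring bonds near the reactant end: at 2% of the stretch of the path in which the bonds change the electronic energy at B3LYP-D3(BJ)/def2-SVP in the gas phase is 12.0 kcal/mol above the minimum at the reactant end of the path, with C3-O6 at 1.40 Å (bond order 1.01), C8-C5 at 1.57 Å (0.96).

The next thing to look for is the top of the profile and what the same two bonds look like there. In the calculation, at 68% of that stretch the energy is 66.4 kcal/mol, with C3-O6 at 2.22 Å (bond order 0.24), C8-C5 at 2.23 Å (0.28). Concerning the position of that summit, the blind forecast that the transition state would be late holds: judged by how far the bond changes have come, the transition state is late.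

How many stages does the path have? The forecast that the path would run in one stage holds: the path runs in one stage.

And which of the two bonds goes ahead? As to the sequence, the forecast that C3-O6 would change before C8-C5 along the path has the numbers leaning for it: they put C3-O6 ahead at the summit, though not by enough on every measure for a firm call.

That leaves the height of the climb. The path's own summit amounts to a barrier of 66.4 kcal/mol in electronic energy above the minimum at the reactant end of the path at B3LYP-D3(BJ)/def2-SVP in the gas phase. A single-point energy on the same geometries yields a barrier of 72.3 kcal/mol in electronic energy above the minimum at the reactant end of the path at ωB97M-V/def2-TZVP//B3LYP-D3(BJ)/def2-SVP in the gas phase. For the height, the blind forecast of 38.0 kcal/mol for the barrier in electronic energy above the minimum at the reactant end of the path at B3LYP-D3(BJ)/def2-SVP in the gas phase was 28.4 kcal/mol too low.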